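How does this addition run, bond by bond, and how high is its barrier?

The ring in which the bonds change has five atoms at the saddle point, and their labels stand in the reaction as drawn: `[CH2:9]=[S+:6][O-:5].c1cncc([C:2]#[CH:8])c1>>c1cncc([C:2]2=[CH:8][CH2:9][S:6][O:5]2)c1`. Start on the left. The partner `[CH2:9]=[S+:6][O-:5]` is a chain of three heavy atoms, C9, S6 and O5. C9 is a methylene end, joined to S6 by a double bond. S6 carries a formal positive charge. O5 carries a formal negative charge and is joined to S6 by a single bond.

The other partner, `[CH:8]#[C:2]c1cccnc1`, is a pyridine ring bearing an alkyne. The alkyne stands on a ring carbon separated from the ring nitrogen by one carbon. Its triple bond runs from C2, which bears the ring, to C8, the terminal carbon with its hydrogen.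

Now read the left side against the right. The chain has two ends, C9 and O5, and the triple bond has two carbons, C8 and C2. In the product C9 is bonded to C8 and O5 is bonded to C2, so the chain and the triple bond join end to end. Two bonds form, C9-C8 and O5-C2. The oxygen thus ends up on the carbon bearing the pyridine ring, and the methylene carbon ends up on the terminal carbon.

The product contains a ring of five atoms: C2, C8, C9, S6 and O5. C9-S6 drops to a single bond, and C8-C2 drops to a double bond. S6-O5 is drawn as a single bond on both sides. The formal charges on S6 and O5 are gone in the product, where S6 has two single bonds, one to C9 and one to O5. C2 now holds O5, C8 and the pyridine ring. No hydrogen moves: C8 keeps its hydrogen and C9 keeps its two.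

What remains is the price of this step.

Each number in a solvent rests on single points at the gas-phase geometries, in electronic energy at B3LYP-D3(BJ)/def2-SVP, and is set against the gas phase; the barrier is counted from the complex of the two partners; up to 0.5 kcal/mol counts as about the same. This addition comes out with a barrier of 16.7 kcal/mol in the gas phase. In acetonitrile the conductor-like model lowers the barrier by 0.3 kcal/mol and SMD lowers it by 1.6 kcal/mol: the first counts as about the same as in the gas phase. In toluene the conductor-like model lowers the barrier by 0.1 kcal/mol and SMD lowers it by 1.4 kcal/mol: the first counts as about the same as in the gas phase. In the conductor-like model the barrier comes out about the same in acetonitrile and in toluene: 0.2 kcal/mol apart. By charge is meant the IAO charge. The labelled atoms are C9, S6 and O5 of the three-atom chain and C2 and C8 of the alkyne, and the bonds that change at them are C9-C8, O5-C2, C9-S6, C8-C2 and S6-O5. The labelled atoms bear 0.33 e less charge, whatever its sign, at the transition state than at the reactant end of the path. Take 100 steps computed alike whose labelled atoms bear over 0.10 e less charge, signs aside, at the transition state: acetonitrile in the conductor-like model lowers the barrier in 30 of them, leaves it about the same in 35 and raises it in 35; this step is among the 35 with about the same barrier; in SMD acetonitrile lowers this step's barrier. B3LYP-D3(BJ)/def2-SVP puts this step's gas-phase barrier too low: on the same geometries ωB97M-V/def2-TZVP gives 24.4 kcal/mol.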